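`COC[C@@H:4](C)[CH2:5][O:6][CH:7]=[O:1]`

Six atoms make up the ring in which the bonds change at the transition state: C4, C5, O6, C7, O1 and H4, in the step `COC[C@@H:4](C)[CH2:5][O:6][CH:7]=[O:1]>>COC[C:4](C)=[CH2:5].[O:6]=[CH:7][OH:1]`. As drawn, from left to right, this step is an ester pyrolysis (syn elimination of an acid from a carboxylic or carbonic ester).

Read from the drawing, C4 carries H4, C5 carries O6, and O6 and O1 both stand on C7. O1-H4 forms, while C4-H4 breaks and C5-O6 breaks. C4-C5 rises to a double bond, O6-C7 rises to a double bond, and C7-O1 drops to a single bond. The two products are `C=C(C)COC` and `O=CO`.

How high is the saddle point of this ring, and which number carries the name of barrier? One saddle point has several numbers, each correct for its own kind of energy. Throughout, energies are given in electronic energy at ωB97M-V/def2-TZVP//B3LYP-D3(BJ)/def2-SVP in the gas phase, unless something else is named, and a barrier is counted from the reactant at its lowest located minimum. The starting number for this step is a barrier of 53.9 kcal/mol in electronic energy above the reactant at its lowest located minimum at ωB97M-V/def2-TZVP//B3LYP-D3(BJ)/def2-SVP in the gas phase.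

What happens once zero-point energy enters? The saddle point then has a barrier of 48.8 kcal/mol in electronic energy with zero-point energy above the reactant at its lowest located minimum at ωB97M-V/def2-TZVP//B3LYP-D3(BJ)/def2-SVP in the gas phase. Going from electronic energy to electronic energy with zero-point energy at B3LYP-D3(BJ)/def2-SVP in the gas phase lowers the barrier, counted from the reactant at its lowest located minimum, by 5.1 kcal/mol.

And with enthalpy, the next kind along? Here the step has a barrier of 49.1 kcal/mol in enthalpy above the reactant at its lowest located minimum at ωB97M-V/def2-TZVP//B3LYP-D3(BJ)/def2-SVP in the gas phase.

Free energy comes next, and its plain form treats every mode as harmonic. That form gives the step a barrier of 48.1 kcal/mol in free energy (harmonic, 1 atm) above the reactant at its lowest located minimum at ωB97M-V/def2-TZVP//B3LYP-D3(BJ)/def2-SVP in the gas phase. Going from electronic energy to free energy (harmonic, 1 atm) at B3LYP-D3(BJ)/def2-SVP in the gas phase lowers the barrier, counted from the reactant at its lowest located minimum, by 5.8 kcal/mol.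

What happens when the low modes are handled apart? The treatment after Grimme gives a barrier of 48.3 kcal/mol in free energy (low modes after Grimme, 1 atm) above the reactant at its lowest located minimum at ωB97M-V/def2-TZVP//B3LYP-D3(BJ)/def2-SVP in the gas phase.

Which standard state is meant? A standard state names the reference concentration or pressure to which every species in a free energy is referred, and for a dissolved species that reference is a fixed concentration in moles per litre. On that footing the harmonic form has a barrier of 48.1 kcal/mol in free energy (harmonic, 1 M) above the reactant at its lowest located minimum at ωB97M-V/def2-TZVP//B3LYP-D3(BJ)/def2-SVP in the gas phase. The form with the low modes after Grimme has a barrier of 48.3 kcal/mol in free energy (low modes after Grimme, 1 M) above the reactant at its lowest located minimum at ωB97M-V/def2-TZVP//B3LYP-D3(BJ)/def2-SVP in the gas phase.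

Where does the step lead? The step has a reaction energy of 11.2 kcal/mol in electronic energy between the minima at the two ends of the path at B3LYP-D3(BJ)/def2-SVP in the gas phase. It also has a reaction energy of 10.9 kcal/mol in electronic energy between the minima at the two ends of the path at ωB97M-V/def2-TZVP//B3LYP-D3(BJ)/def2-SVP in the gas phase.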